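`C[C:5]1=[C:1](c2cccc(F)c2)[CH2:4][S:8](=O)(=O)[CH2:6]1>>C[C:5]([C:1](c1cccc(F)c1)=[CH2:4])=[CH2:6].O=[S:8]=O`

`C[C:5]1=[C:1](F)[CH2:4][S:8](=O)(=O)[CH2:6]1>>C[C:5]([C:1](F)=[CH2:4])=[CH2:6].O=[S:8]=O`

Read from left to right, both reactions drawn here are of one class: each is a cheletropic loss of sulfur dioxide from a 3-sulfolene to a diene.

The two reactants differ at one position, C1: the 3-fluorophenyl member bears a 3-fluorophenyl group there, and the fluoro member bears a fluorine atom. The rest of the two drawings is identical. Each reactant is a five-membered ring of four carbons and one sulfur. Round the ring, S8 is bonded to the methylene carbon C4, C4 to C1, C1 to C5 by the ring's double bond, C5 to the methylene carbon C6, and C6 back to S8. S8 also carries two doubly bonded oxygen atoms, and C5 carries a methyl group. In both members, C4-S8 breaks and C6-S8 breaks, and no bond forms between atoms that were unbonded. C1-C5 drops to a single bond. C4-C1 rises to a double bond, and C5-C6 rises to a double bond. The varied group stands on C1, an atom that keeps all three of its neighbours. C1 is directly bonded to C4, one of the two carbons that lose their bond to sulfur, and it stands two bonds from S8. The products are sulfur dioxide, which holds S8 and its two oxygen atoms, and an open-chain diene. C4 and C6 are the terminal methylene carbons of the diene, while C1 and C5 are its inner carbons, bearing the varied group and the methyl group respectively.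

The two barriers have the same kind of zero: the reactant at its lowest located minimum; the geometries come from B3LYP-D3(BJ)/def2-SVP for both levels; which barrier is the lower is said only for gaps over 1.0 kcal/mol; the barriers are given in electronic energy, in the gas phase. The barriers at B3LYP/def2-SVP are 21.6 kcal/mol for the 3-fluorophenyl member and 19.9 kcal/mol for the fluoro member; the gap is 1.7 kcal/mol, and the lower barrier is the fluoro member's. At B3LYP-D3(BJ)/def2-SVP, the 3-fluorophenyl member has a barrier of 20.6 kcal/mol and the fluoro member one of 20.0 kcal/mol; the gap, 0.6 kcal/mol, is too close to call. Set against B3LYP/def2-SVP, B3LYP-D3(BJ)/def2-SVP moves the 3-fluorophenyl member's barrier by -1.0 kcal/mol and the fluoro member's by +0.1 kcal/mol: the gap (the fluoro member's barrier less the 3-fluorophenyl member's) goes from -1.7 kcal/mol to -0.6 kcal/mol and so moves by 1.1 kcal/mol. Among 397 counted pairs that 293 reactions of the class form, a gap moves by 0.5 kcal/mol in the median where a barrier moves by 0.7 kcal/mol (sizes alone), and by 1.1 kcal/mol or less in eight pairs of ten; among the 246 pairs with a called gap at B3LYP/def2-SVP the order is the same at B3LYP-D3(BJ)/def2-SVP for 192, the other way round for none and too close to call for 54; the count takes in this pair too. Should a further pair of this class come up, the gap at B3LYP-D3(BJ)/def2-SVP is estimated as the gap at B3LYP/def2-SVP, plus or minus 1.1 kcal/mol in eight cases of ten; a barrier by itself moves by 0.7 kcal/mol in the median, more than a gap (0.5 kcal/mol) but less than twice as far; these numbers are on the change of level alone, not on how true either level is. Worked on this pair: a move of 1.1 kcal/mol, within the allowance of 1.1 kcal/mol; the order of the two is called at B3LYP/def2-SVP and too close to call at B3LYP-D3(BJ)/def2-SVP.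

How often such an estimate holds was counted on some computed cases of the class; for further cases it may hold less often.

With the geometries unchanged, a better level, ωB97M-V/def2-TZVP, gives barriers of 35.0 kcal/mol for the 3-fluorophenyl member and 33.9 kcal/mol for the fluoro member.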